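`C/[C:8](c1ccc(Cl)cc1)=[S+:1]\[O-:2].N#C[C:4]#[C:9]C#N>>C[C@@:8]1(c2ccc(Cl)cc2)[S:1][O:2][C:9](C#N)=[C:4]1C#N`

`C/[C:8](c1c(F)c(F)c(F)c(F)c1F)=[S+:1]\[O-:2].N#C[C:4]#[C:9]C#N>>C[C@@:8]1(c2c(F)c(F)c(F)c(F)c2F)[S:1][O:2][C:9](C#N)=[C:4]1C#N`

As drawn, from left to right, either reaction is a 1,3-dipolar cycloaddition of a sulfine (a thiocarbonyl oxide) to an alkyne.

What stays the same in both: the alkyne, whose triple bond C4-C9 carries one cyano group on each carbon. The sulfine core is shared as well. C8 is double-bonded to S1, S1 bears a formal positive charge, and O2, singly bonded to S1, bears a formal negative charge. C8 also carries a methyl group.

The bond changes are the same in both reactions. C8 and O2 are the two ends of the sulfine, and each bonds to one alkyne carbon: C8-C4 forms and O2-C9 forms. C8-S1 drops to a single bond. C4-C9 is a triple bond in the alkyne and a double bond in the product. The formal charges on S1 and O2 are absent from the products.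

The one group that is changed is the aryl group on C8. The 4-chlorophenyl member has a benzene ring with chlorine para to C8 and hydrogen on the other four free ring positions; the pentafluorophenyl member has fluorine on all five. This group sits directly on C8, an atom that gains a bond.

Each product is a five-membered ring of C8, S1, O2, C9 and C4. C8 is a stereocentre bearing the methyl and aryl groups, and a cyano group stands on each of C4 and C9.

The numbers compared are barriers at B3LYP-D3(BJ)/def2-SVP in the gas phase; the zero of both barriers is the separated molecules; no structure is optimised anew for the other kind of energy: geometries and harmonic frequencies are those of B3LYP-D3(BJ)/def2-SVP; no lower barrier is named where the two lie within 1.0 kcal/mol; a free energy here means 298.15 K and an ideal gas at 1 atm for every molecule; at the saddle point the two molecules move as one: of two molecules' translation and rotation only one molecule's is left, and the free energy counts that loss where the electronic energy does not.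

The barriers in electronic energy are 6.6 kcal/mol for the 4-chlorophenyl member and 8.8 kcal/mol for the pentafluorophenyl member: the two lie 2.2 kcal/mol apart, and the 4-chlorophenyl member has the lower barrier.

In free energy one finds a barrier of 18.4 kcal/mol for the 4-chlorophenyl member and of 21.5 kcal/mol for the pentafluorophenyl member: the 4-chlorophenyl member has the lower barrier, by 3.1 kcal/mol.

With the change of the kind of energy the 4-chlorophenyl member's barrier moves by +11.8 kcal/mol and the pentafluorophenyl member's by +12.7 kcal/mol; taken as the pentafluorophenyl member's barrier less the 4-chlorophenyl member's, the gap is +2.2 kcal/mol in electronic energy and +3.1 kcal/mol in free energy, a move of 0.9 kcal/mol.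

Across 562 counted pairs of 457 reactions in this class, the median size of a barrier's move is 13.5 kcal/mol, that of a gap's move 0.4 kcal/mol; 0.7 kcal/mol or less is the move of eight gaps in ten; the order that is called in electronic energy, in 276 pairs, stands in free energy in 221, is turned round in none and is too close to call in 55; this pair is among those counted.

Should a further pair of this class come up, the gap in electronic energy stands for the gap in free energy, give or take 0.7 kcal/mol in eight cases of ten; a barrier by itself moves by 13.5 kcal/mol in the median, at least twice as far as a gap (0.4 kcal/mol); none of these numbers says how accurate the harmonic treatment is.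

This pair's own move of the gap, 0.9 kcal/mol, lies beyond the 0.7 kcal/mol that covers eight cases of ten; and the order stands: the lower barrier is the 4-chlorophenyl member's in electronic energy and in free energy.

How often such an estimate holds was counted on some computed cases of the class; for further cases it may hold less often.

A basis as small as def2-SVP describes oxidised sulfur poorly. On the same geometries the more reliable ωB97M-V/def2-TZVP gives electronic barriers of 15.4 kcal/mol for the 4-chlorophenyl member and 18.1 kcal/mol for the pentafluorophenyl member.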